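Study notes on `C[CH2:9][OH:1].Clc1cccc([N:4]=[CH2:6])c1>>C[CH:9]=[O:1].Clc1cccc([NH:4][CH3:6])c1`.

The forecaster thought straight away that the step would carry only a mild driving force. It reasoned that a carbon-oxygen double bond would form at the expense of a carbon-nitrogen double bond, and that one carbon-hydrogen bond would be traded for another. The forecaster concluded that a step close to thermoneutral should have a central transition state.

The step drawn here, read from left to right, is an uncatalysed transfer of two hydrogens from an alcohol to an imine.

Partner A is `C[CH2:9][OH:1]`, which bears O1, C9, H1 and H9, and partner B is `[CH2:6]=[N:4]c1cccc(Cl)c1`, which bears N4 and C6.

Reading the drawing: in partner A, C9 carries a methyl group, O1 and H9, and O1 carries H1. In partner B, N4 is double-bonded to the methylene carbon C6 and single-bonded to a benzene ring, and that ring has a chlorine meta to N4. Neither partner has a formal charge. H9 has to leave C9 for C6, and H1 has to leave O1 for N4, so two bonds form and two break. C9-O1 rises to a double bond and C6-N4 drops to a single bond. The methyl group stays on C9 and the ring stays on N4 from one side of the arrow to the other.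

The forecaster argued that a double hydrogen transfer through a neutral cyclic arrangement would demand heavy reorganisation, with no metal or acid present to polarise the imine. It reasoned that this reorganisation would be paid for in the barrier. The forecaster pictured H9-C9 and O1-H1 both stretched at the saddle point to lengths that would suit a central structure.

On to the calculation. Unless something else is named, an energy here is an electronic energy at ωB97M-V/def2-TZVP on geometries from B3LYP-D3(BJ)/def2-SVP in the gas phase and a barrier is counted from the complex of the two partners.

How high is the climb? A first figure is a barrier of 15.7 kcal/mol at B3LYP-D3(BJ)/def2-SVP in the gas phase, in electronic energy, above the separated molecules. The figure to keep in mind is a barrier of 33.8 kcal/mol at ωB97M-V/def2-TZVP//B3LYP-D3(BJ)/def2-SVP in the gas phase, in electronic energy, above the complex of the two partners. The blind forecast of 36.0 kcal/mol for the barrier in electronic energy above the complex of the two partners at ωB97M-V/def2-TZVP//B3LYP-D3(BJ)/def2-SVP in the gas phase turned out 2.2 kcal/mol too high.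

Next, the partners one at a time: the electronic distortion energy of partner A at B3LYP-D3(BJ)/def2-SVP in the gas phase, 51.3 kcal/mol, is larger than that of partner B, 7.3 kcal/mol. Against that stands an electronic interaction energy of -42.8 kcal/mol between the two distorted partners at the transition state at B3LYP-D3(BJ)/def2-SVP in the gas phase. Across the whole step the calculation has a -12.5 kcal/mol reaction energy at ωB97M-V/def2-TZVP//B3LYP-D3(BJ)/def2-SVP in the gas phase, in electronic energy, between the minima at the two ends of the path. At this level and between these minima, the step is more downhill than the nearly thermoneutral one that the forecaster expected. The path runs in one stage.

What does the saddle point look like? The carbon end of partner A comes next, with H9-C9 at 1.11 Å at the reactant end of the path and H9-C9 at 1.28 Å at the transition state. The forecast of 1.38 Å for H9-C9 turned out 0.10 Å too long, which counts as a hit.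

Turning to the oxygen end, the path has O1-H1 at 0.98 Å at the reactant end of the path and O1-H1 at 1.29 Å at the transition state. The forecast of 1.20 Å for O1-H1 turned out 0.09 Å too short, which counts as a hit.

On partner B's side, the two incoming bonds have H9-C6 at 1.50 Å and H1-N4 at 1.19 Å. Their end values are H9-C6 at 1.10 Å at the product end of the path and H1-N4 at 1.02 Å.

How far has each bond come? The bond orders are of Wiberg's kind, in the IAO basis and the charges are IAO charges, at B3LYP-D3(BJ)/def2-SVP. The pair being given up has a bond order of 0.57 for H9-C9 at the transition state and a bond order of 0.35 for O1-H1. The incoming pair has a bond order of 0.35 for H9-C6 and a bond order of 0.54 for H1-N4. Charge moves a little between the partners: partner A has given up 0.04 e of charge at the transition state, and partner B has taken up 0.04 e of charge at the transition state.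

Now the progress figures, hydrogen by hydrogen. For H9, H9-C9 has covered 39% of the way to its product bond order at the transition state, and H9-C6 has covered 37% of the way to its product bond order. For H1, O1-H1 has covered 58% of the way to its product bond order, and H1-N4 has covered 58% of the way to its product bond order. The step as a whole has a synchronicity of 0.86 at the transition state. On average the four forming and breaking bonds stand at 48% of their change in bond order at the transition state. The blind forecast that the transition state would be central holds: the saddle point is central.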